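`[CH:5]#[N+:7][CH2-:3].CN(C)C(=O)[C:2](C)=[CH2:4]`

Look for the bonds to be made and broken at C5, C2, C3 and C4 in this reaction: `[CH:5]#[N+:7][CH2-:3].CN(C)C(=O)[C:2](C)=[CH2:4]>>CN(C)C(=O)[C@@:2]1(C)[CH:5]=[N:7][CH2:3][CH2:4]1`. As drawn, from left to right, this step is a 1,3-dipolar cycloaddition of a nitrile ylide to an alkene. What has to be made? Two new bonds: C5-C2 forms, and C3-C4 forms. What is lost? No bond is drawn as breaking, and C2-C4 drops to a single bond. What does the ylide bring? A chain of three atoms: C5 carries one hydrogen, N7 carries the formal positive charge, and C3 is a methylene end with the formal negative charge. What does the alkene bring? C4 is its methylene end, and C2 bears a methyl group and the dimethylamide group, attached through its carbonyl carbon. What is new in the product? A neutral five-membered ring, in which C2 is a stereocentre with four carbon neighbours and the triple bond of the ylide has become a double bond from C5 to N7. On geometries from B3LYP-D3(BJ)/def2-SVP throughout: electronic energies in the gas phase, with barriers from the separated molecules. 5.2 kcal/mol at B3LYP-D3(BJ)/def2-SVP, 7.4 kcal/mol at B3LYP-D3(BJ)/def2-TZVP: this step's barrier moves by +2.2 kcal/mol between the two. Of its class 105 steps are computed alike: for them that move has a median of +1.8 kcal/mol, and eight of ten lie between +1.4 kcal/mol and +2.2 kcal/mol: this step lies at the upper edge of that span. What carries over to a next step computed alike is the barrier at B3LYP-D3(BJ)/def2-SVP plus the class's median, with an allowance of 0.4 kcal/mol, as an estimate of the barrier at B3LYP-D3(BJ)/def2-TZVP: eight of ten or more of the counted steps lay inside. Two distances for this step: 2.2 kcal/mol between its barriers at B3LYP-D3(BJ)/def2-SVP and at B3LYP-D3(BJ)/def2-TZVP as they stand, 0.4 kcal/mol once the median is added (7.0 kcal/mol): the latter is within the allowance. This step belongs to the 105 steps counted.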